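Study notes on one boron step. What the forecaster could see: the two structures, the bonds that change, the level, the medium and what was asked. It could see no number from the calculation.

The step as drawn is `CO[B:9](OC)[CH2:5][C:6](c1cccc(C(F)(F)F)c1)=[O:4]>>CO[B:9](OC)[O:4][C:6](c1cccc(C(F)(F)F)c1)=[CH2:5]`.

As drawn, from left to right, this step is a 1,3-shift of boron from carbon to oxygen in an alpha-boryl ketone.

Reading the left side: B9 carries two methoxy groups and is bonded to the methylene carbon C5. C5 is joined to the carbonyl carbon C6, C6 holds O4 and an aryl ring, and that ring has a trifluoromethyl group in the meta position. On the right, B9 sits on O4 and keeps both methoxy groups, and C5 is a methylene end on C6. So B9-C5 breaks and B9-O4 forms. As drawn, C5-C6 rises to a double bond and C6-O4 drops to a single bond.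

The forecaster pictured boron bridging C5 and O4 at the saddle point. It expected the empty p orbital on boron to accept density from O4. The forecaster reasoned that the two methoxy groups would feed that orbital and weaken the contact with O4. It argued that the trifluoromethyl group should make O4 less basic, and that the same group should help stabilise negative charge on C5. It mistakenly thought the aryl ring should spread that charge as well, but the ring sits on C6, the middle carbon of the enolate unit, and the charge can spread onto O4, not into the ring. The forecaster concluded that the barrier would come from a balance of these opposite pulls.

The forecaster reasoned that a boron-oxygen bond would be stronger than a boron-carbon bond, and that the step would therefore release energy. The forecaster thought this should pull the saddle point toward the reactant side. The forecaster argued that the constrained geometry would stretch both partial bonds at once, and that the saddle point would therefore be central. The forecaster guessed one length for B9-C5 and one for B9-O4 at the saddle point.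

Now the calculation. The path has a single stage, and the saddle point carries a single imaginary frequency of 501i cm-1. Before any energy, the convention: energies are given in electronic energy at PBE0-D3(BJ)/def2-SVP//B3LYP-D3(BJ)/def2-SVP in the gas phase, unless something else is named, and a barrier is counted from the minimum at the reactant end of the path. Across the step the calculation has a reaction energy in electronic energy between the minima at the two ends of the path at PBE0-D3(BJ)/def2-SVP//B3LYP-D3(BJ)/def2-SVP in the gas phase that comes to -7.5 kcal/mol. The climb itself comes out as a 27.2 kcal/mol barrier in electronic energy above the minimum at the reactant end of the path at PBE0-D3(BJ)/def2-SVP//B3LYP-D3(BJ)/def2-SVP in the gas phase. The blind forecast of 22.0 kcal/mol for the barrier in electronic energy above the minimum at the reactant end of the path at PBE0-D3(BJ)/def2-SVP//B3LYP-D3(BJ)/def2-SVP in the gas phase came out 5.2 kcal/mol too low.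

On to the geometry. For the bond that breaks, the calculation has a B9-C5 distance of 1.60 Å at the reactant end of the path and a B9-C5 distance of 1.89 Å at the transition state. The forecast of 1.95 Å for B9-C5 came out 0.06 Å too long, which counts as a hit. For the bond that forms, the optimised structures have a B9-O4 distance of 1.38 Å at the product end of the path and a B9-O4 distance of 1.59 Å at the transition state. The forecast of 1.85 Å for B9-O4 came out 0.26 Å too long. For the motion at the top of the climb, B9-C5 makes up 72% of the stretching of the two forming and breaking bonds in the imaginary mode, and B9-O4 makes up 28% of the stretching of the two forming and breaking bonds in the imaginary mode.

One convention for the bonds and atoms: by bond order is meant the Wiberg bond order in the IAO basis, by charge the IAO charge, at B3LYP-D3(BJ)/def2-SVP. At boron the two changing bonds have a bond order of 0.64 for B9-O4 at the transition state and a bond order of 0.50 for B9-C5. Around C6 stand a bond order of 1.31 for C5-C6 and a bond order of 1.30 for C6-O4. B9 carries 0.49 e on B9 at the reactant end of the path and then 0.56 e on B9 at the transition state. How far along are the two bonds at boron? B9-O4 stands at 60% of its change in bond order, and B9-C5 stands at 46% of its change in bond order. On average the two forming and breaking bonds stand at 53% of their change in bond order. The blind forecast that the transition state would be central holds: the saddle point is central.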